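I start where the forecaster started. It could see the structures, the bonds that change, the level and the medium. It could see no number of the calculation. The drawing is all I allow myself for now: `Cc1ccc([CH2:8][CH2:5][Se@@:6](C)=[O:4])cc1>>Cc1ccc([CH:8]=[CH2:5])cc1.C[Se:6][OH:4]`. The step drawn here, read from left to right, is a selenoxide syn elimination.

I read the left side. C8 carries H8 and a benzene ring with a methyl group para to it. C8 is joined to C5, and C5 is joined to Se6. Se6 carries a methyl group and O4. Now the right side. The former H8 sits on O4, and C5 and Se6 stand in separate molecules. So H8-C8 breaks, C5-Se6 breaks and H8-O4 forms. C8-C5 rises to a double bond, and Se6-O4 drops to a single bond. That much I can commit to from the drawing.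

What should the step cost, and what should its saddle look like? The forecaster pictured one cyclic transfer inside the molecule. It reasoned that this motion would cost less than a free fragmentation. The forecaster expected the ring on C8 to lower the barrier further, since the new double bond would be conjugated with that ring. From there the forecaster guessed a figure for the barrier. The forecaster expected H8-C8 to be stretched noticeably with H8 roughly midway toward O4. C5-Se6 should be lengthened and still far from broken. The forecaster concluded that the transition state would be central.

Now I turn to the calculation. The level is ωB97X-D/def2-TZVP//B3LYP-D3(BJ)/def2-SVP in the gas phase and the energies are given in free energy (low modes after Grimme, 1 atm), unless something else is named; a barrier is counted from the reactant at its lowest located minimum. How high is the climb? Keeping the structures of the saddle point and of the minima on both sides as B3LYP-D3(BJ)/def2-SVP gave them, the barrier in free energy (low modes after Grimme, 1 atm) above the reactant at its lowest located minimum in the gas phase is 15.3 kcal/mol at B3LYP-D3(BJ)/def2-SVP, 16.0 kcal/mol at PBE0-D3(BJ)/def2-SVP, 17.8 kcal/mol at PBE0-D3(BJ)/def2-TZVP, 21.4 kcal/mol at ωB97M-V/def2-TZVP and 22.2 kcal/mol at ωB97X-D/def2-TZVP. The blind forecast of 22.0 kcal/mol for the barrier in free energy (low modes after Grimme, 1 atm) above the reactant at its lowest located minimum at ωB97X-D/def2-TZVP//B3LYP-D3(BJ)/def2-SVP in the gas phase lies 0.2 kcal/mol under the calculated value and counts as a hit.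

What does a continuum medium do to that barrier? Going from the gas phase to the SMD (solvation model based on density) continuum model of acetonitrile at B3LYP-D3(BJ)/def2-SVP, in electronic energy, moves the barrier, counted from the reactant at its lowest located minimum, by 0.1 kcal/mol, which counts as about the same. A second check: going from the gas phase to the SMD (solvation model based on density) continuum model of toluene at B3LYP-D3(BJ)/def2-SVP, in electronic energy, moves the barrier, counted from the reactant at its lowest located minimum, by 0.1 kcal/mol, which counts as about the same. The balance of the whole step comes to a reaction energy of -12.3 kcal/mol in free energy (low modes after Grimme, 1 atm) between the separate, relaxed molecules of the two sides at ωB97X-D/def2-TZVP//B3LYP-D3(BJ)/def2-SVP in the gas phase.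

Now the geometry, one bond at a time. I take the carbon that gives up its hydrogen. The optimised structures have H8-C8 measuring 1.10 Å at the reactant end of the path and H8-C8 measuring 1.33 Å at the transition state. The forecast of 1.35 Å for H8-C8 is 0.02 Å longer than the calculated value and counts as a hit.

The same hydrogen has a new partner in O4. The computed path carries H8-O4 measuring 1.30 Å and H8-O4 measuring 0.97 Å at the product end of the path.

I move to selenium. In the computed structures I find C5-Se6 measuring 2.01 Å at the reactant end of the path and C5-Se6 measuring 2.39 Å at the transition state. The forecast of 2.25 Å for C5-Se6 is 0.14 Å shorter than the calculated value and counts as a hit.

Lengths are one measure. I want orders and charges as well. The charges are IAO charges and the bond orders are of Wiberg's kind, in the IAO basis, at B3LYP-D3(BJ)/def2-SVP. The three bonds drawn as forming or breaking carry an H8-O4 bond order of 0.40 at the transition state, an H8-C8 bond order of 0.48 and a C5-Se6 bond order of 0.52. The bond order of H8-C8 at the transition state, 0.48, and that of C5-Se6, 0.52, are about the same. The carbon-carbon bond shows a C8-C5 bond order of 1.29 at the transition state. For selenium I get 1.09 e on Se6 at the reactant end of the path and 0.76 e on Se6 at the transition state. For oxygen I get -0.89 e on O4 at the reactant end of the path and -0.71 e on O4 at the transition state.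

Is the path one event? The path has a single stage. Along the path H8-C8 and C5-Se6 change together. And the hydrogen in flight? H8-C8 and H8-O4 are about equally far along at the transition state.

Last question: how far has each bond travelled? For the new bond, H8-O4 has made 47% of its change in bond order at the transition state. For the bond it replaces, H8-C8 has made 49% of its change in bond order. On the selenium side, C5-Se6 has made 39% of its change in bond order. On average the three forming and breaking bonds stand at 45% of their change in bond order. The blind forecast that the transition state would be central holds: this is a central transition state.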